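`C[c:6]1[n:11][n:4][cH:7][n:2][n:8]1.C[C:1](C)=[CH2:9]>>C[C@:6]12[N:11]=[N:4][C@H:7]([N:2]=[N:8]1)[CH2:9][C:1]2(C)C`

`C[c:6]1[n:11][n:4][cH:7][n:2][n:8]1.CCO[C:1](C)=[CH2:9]>>CCO[C@@:1]1(C)[C@@:6]2(C)[N:11]=[N:4][C@H:7]([N:2]=[N:8]2)[CH2:9]1`

Read from left to right, both reactions drawn here are of one class: each is a Diels-Alder reaction of an azine with an alkene or allene.

The methyl member and the ethoxy member differ at one place: of the two methyl groups on C1 of the alkene in the methyl member, one is an ethoxy group in the ethoxy member, bonded to C1 through its oxygen. The azine is the same in both, a six-membered ring of four nitrogens and two carbons. Around that ring run C6, N11, N4, C7, N2 and N8; C6 carries a methyl group and C7 a hydrogen. The alkene has its double bond between C1 and C9, and C9 is a methylene end.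

In both members, two bonds form: C6-C1 and C7-C9. The changed group sits directly on C1, an atom that gains a bond. C1-C9 drops to a single bond. N8-N2 and N11-N4 each rise to a double bond, while C6-N8, C6-N11, N2-C7 and N4-C7 each drop to a single bond. No bond breaks outright, and no atom leaves. Each product is a bicyclic cage with C6 and C7 as its bridgeheads, joined by three bridges: N11-N4, N2-N8 and C1-C9.

At 1.0 kcal/mol or less a gap counts as too close to call; every barrier below is an electronic energy in the gas phase; the geometries come from B3LYP-D3(BJ)/def2-SVP for both levels; either member's barrier starts from the separated molecules.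

At B3LYP/def2-SVP, the methyl member has a barrier of 21.5 kcal/mol and the ethoxy member one of 19.9 kcal/mol: the ethoxy member has the lower barrier, by 1.6 kcal/mol.

At B3LYP-D3(BJ)/def2-SVP the calculation gives 10.6 kcal/mol for the methyl member and 8.6 kcal/mol for the ethoxy member: the ethoxy member has the lower barrier, by 2.0 kcal/mol.

Between B3LYP/def2-SVP and B3LYP-D3(BJ)/def2-SVP the two barriers move by -10.9 kcal/mol (the methyl member) and -11.3 kcal/mol (the ethoxy member); the gap between the two, counted as the ethoxy member's barrier less the methyl member's, changes from -1.6 kcal/mol to -2.0 kcal/mol, by 0.4 kcal/mol.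

Among 319 counted pairs that 277 reactions of the class form, a single barrier moves by a median of 10.9 kcal/mol, the gap of a pair by a median of 0.9 kcal/mol, signs left aside; eight of ten gaps stay within 2.1 kcal/mol; taken over the 210 pairs whose gap is called at B3LYP/def2-SVP: the same order at B3LYP-D3(BJ)/def2-SVP in 143, the other order in 3, too close to call in 64; the class's count takes in this pair too.

Should a further pair of this class come up, the gap at B3LYP-D3(BJ)/def2-SVP is estimated as the gap at B3LYP/def2-SVP, plus or minus 2.1 kcal/mol in eight cases of ten; against a gap's 0.9 kcal/mol, a barrier's own median move is 10.9 kcal/mol: twice as much or more; what is counted is what the change of level does to a pair's gap, not the error of either level.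

The gap of this pair moves by 0.4 kcal/mol, which lies within the 2.1 kcal/mol that covers eight cases of ten; and the order stands: the lower barrier is the ethoxy member's at B3LYP/def2-SVP and at B3LYP-D3(BJ)/def2-SVP.

How often such an estimate holds was counted on some computed cases of the class; for further cases it may hold less often.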